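We start with the ring on the left of `CO[C:2]1=[N:6][C@H:1](C[Si](C)(C)C)[CH2:7]1>>CO[C:2](/[N:6]=[CH:1]\C[Si](C)(C)C)=[CH2:7]` and read what hangs on it. The ring has four atoms. A methoxy group sits on C2, the carbon that carries the double bond to N6. C1, on the other side of N6, holds one hydrogen and a methylene group, and that methylene links it to a silicon atom with three methyl groups. C7 is the ring methylene that joins C1 to C2, and it carries nothing else.

As drawn, from left to right, this step is a four-electron ring opening of a 1-azetine.

Let us walk round the ring on the board. C1-C7 breaks. C7-C2 rises to a double bond, N6-C1 rises to a double bond, and C2-N6 drops to a single bond. On the right we now have an open chain of C7, C2, N6 and C1, with the methoxy group still on C2 and the silicon-bearing group still on C1.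

How high is the saddle point between this ring and this chain? Does that height depend on the kind of energy we quote? And what becomes of it when we keep the geometries and change the method?

To fix our terms, the level is ωB97M-V/def2-TZVP//B3LYP-D3(BJ)/def2-SVP in the gas phase and the energies are given in electronic energy, unless something else is named; a barrier is counted from the reactant at its lowest located minimum.

Our starting point is the bare electronic energy, and the saddle point stands at a 43.8 kcal/mol barrier in electronic energy above the reactant at its lowest located minimum at ωB97M-V/def2-TZVP//B3LYP-D3(BJ)/def2-SVP in the gas phase. Next along the line we write a 41.6 kcal/mol barrier in electronic energy with zero-point energy above the reactant at its lowest located minimum at ωB97M-V/def2-TZVP//B3LYP-D3(BJ)/def2-SVP in the gas phase. The enthalpy entry on our board is a 41.7 kcal/mol barrier in enthalpy above the reactant at its lowest located minimum at ωB97M-V/def2-TZVP//B3LYP-D3(BJ)/def2-SVP in the gas phase. Then comes a 41.4 kcal/mol barrier in free energy (harmonic, 1 atm) above the reactant at its lowest located minimum at ωB97M-V/def2-TZVP//B3LYP-D3(BJ)/def2-SVP in the gas phase. Where the geometries were made, going from electronic energy to free energy (harmonic, 1 atm) at B3LYP-D3(BJ)/def2-SVP in the gas phase lowers the barrier, counted from the reactant at its lowest located minimum, by 2.4 kcal/mol. Treating the low modes after Grimme, we have a 41.5 kcal/mol barrier in free energy (low modes after Grimme, 1 atm) above the reactant at its lowest located minimum at ωB97M-V/def2-TZVP//B3LYP-D3(BJ)/def2-SVP in the gas phase.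

One term remains to be changed. The standard state of a free energy is the reference pressure or concentration at which each species is taken to be present. For the harmonic treatment we now write a 41.4 kcal/mol barrier in free energy (harmonic, 1 M) above the reactant at its lowest located minimum at ωB97M-V/def2-TZVP//B3LYP-D3(BJ)/def2-SVP in the gas phase. For the treatment after Grimme we write a 41.5 kcal/mol barrier in free energy (low modes after Grimme, 1 M) above the reactant at its lowest located minimum at ωB97M-V/def2-TZVP//B3LYP-D3(BJ)/def2-SVP in the gas phase.

Now we leave the structures alone and turn to the method. Side by side, keeping the structures of the saddle point and of the minima on both sides as B3LYP-D3(BJ)/def2-SVP gave them, the barrier in electronic energy above the reactant at its lowest located minimum in the gas phase is 39.5 kcal/mol at B3LYP-D3(BJ)/def2-SVP, 37.8 kcal/mol at B3LYP-D3(BJ)/def2-TZVP, 43.5 kcal/mol at PBE0-D3(BJ)/def2-SVP and 43.8 kcal/mol at ωB97M-V/def2-TZVP. With the functional kept, going from B3LYP-D3(BJ)/def2-SVP to B3LYP-D3(BJ)/def2-TZVP//B3LYP-D3(BJ)/def2-SVP, in electronic energy in the gas phase, lowers the barrier, counted from the reactant at its lowest located minimum, by 1.8 kcal/mol. With the functional changed, going from B3LYP-D3(BJ)/def2-SVP to PBE0-D3(BJ)/def2-SVP//B3LYP-D3(BJ)/def2-SVP, in electronic energy in the gas phase, raises the barrier, counted from the reactant at its lowest located minimum, by 4.0 kcal/mol.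

Where does the step lead? The step has a reaction energy in electronic energy between the minima at the two ends of the path at B3LYP-D3(BJ)/def2-SVP in the gas phase that comes to 2.8 kcal/mol. The step has a reaction energy in electronic energy between the minima at the two ends of the path at ωB97M-V/def2-TZVP//B3LYP-D3(BJ)/def2-SVP in the gas phase that comes to 7.5 kcal/mol.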